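Start with the drawing: `CS[C:5](=[S:2])[O:7][c:1]1ccc(-c2c(F)c(F)c(F)c(F)c2F)cc1>>CS[C:5]([S:2][c:1]1ccc(-c2c(F)c(F)c(F)c(F)c2F)cc1)=[O:7]`. On the left, C5 carries three groups: a methylthio group, a doubly bonded sulfur, S2, and an oxygen, O7. O7 is the link from C5 to C1, a carbon of a benzene ring that carries no hydrogen, and the two ring carbons next to C1 each carry one hydrogen. Opposite C1 on that ring, in the para position, a single bond joins a second benzene ring, and that second ring bears five fluorine atoms, which leaves it with no hydrogen at all. As drawn, from left to right, this step is a 1,3 shift of an aryl group from oxygen to sulfur in O-aryl thiono compounds. Reactant and product are isomers, one molecule on each side, and neither side carries a formal charge. No reagent appears in the drawing. At C1 the change is an exchange of partners: C1-O7 breaks and C1-S2 forms. O7 and S2 are both bonded to C5, which places the two ends of the shift on a single carbon. At C5, O7-C5 rises to a double bond and C5-S2 drops to a single bond. What is new in the product is a carbonyl group at C5 between two sulfur atoms, with S2 now bearing the aryl ring. Barriers from the reactant at its lowest located minimum, in electronic energy, in the gas phase, on geometries optimised at B3LYP-D3(BJ)/def2-SVP. This step's barrier reads 43.0 kcal/mol at M06-2X/def2-TZVP and 40.7 kcal/mol at ωB97M-V/def2-TZVP, a move by -2.3 kcal/mol. In its class the 253 steps computed alike have a median move of -2.6 kcal/mol; eight of ten of those steps lie between -2.8 kcal/mol and -2.4 kcal/mol: this step lies over the upper end of that span. The ωB97M-V/def2-TZVP barrier of a next step computed alike is estimated from its M06-2X/def2-TZVP barrier by adding the class's median, and 0.2 kcal/mol is the allowance: eight of ten or more of the steps counted came within the allowance. Taken as it is, this step's barrier at M06-2X/def2-TZVP misses the one at ωB97M-V/def2-TZVP by 2.3 kcal/mol; adding the median gives 40.4 kcal/mol and leaves 0.3 kcal/mol: outside the allowance. This step belongs to the 253 steps counted.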